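Which bonds have to be made and broken in `[H]/[N:3]=[C:2](\C)[CH2:9][CH:6](O)[CH2:5]C>>C/[CH:5]=[CH:6]/O.C[C:2]([NH2:3])=[CH2:9]`? N3-H5 has to form, H5-C5 has to break, and C9-C6 has to break. A class means here the same pattern of bonds that form, break or change their order, between the same elements; its members are steps of two public data sets, computed anew.

What are you looking at on the left? You have one neutral molecule, an open chain of six carbons that carries an imine group and a hydroxyl group. Start at the nitrogen. N3 is joined to C2 by a double bond and carries one hydrogen of its own, besides the position it has to gain in H5. C2 bears a methyl group and is joined to C9, a methylene carbon. C9 is joined to C6, which bears the hydroxyl group and one hydrogen. C6 is joined to C5, which bears a methyl group, H5 and one further hydrogen.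

Where does H5 start, and where does it end? It starts on C5 and ends on N3. Which atoms take part? You count H5, N3, C2, C9, C6 and C5, and at the saddle point these reacting atoms form a ring of six atoms.

What is new on the right? You now have two neutral molecules, with no bond between C9 and C6. In the enol `C/[CH:5]=[CH:6]/O`, C6-C5 rises to a double bond, with the hydroxyl group on C6 and the methyl group on C5. In the enamine `[CH2:9]=[C:2](C)[NH2:3]`, C2-C9 rises to a double bond and C2-N3 drops to a single bond, so C9 is a methylene end and N3 is an amino group that holds the former H5.

Both barriers are electronic energies in the gas phase, counted from the minimum at the reactant end of the path, on geometries from B3LYP-D3(BJ)/def2-SVP. The barrier of this step: 55.8 kcal/mol at M06-2X/def2-TZVP; 57.4 kcal/mol at ωB97M-V/def2-TZVP; the move, +1.6 kcal/mol. Of its class 41 steps are computed alike: for them that move has a median of +1.7 kcal/mol, and eight of ten lie between +0.6 kcal/mol and +2.3 kcal/mol: this step lies inside that span. A next step of this class computed alike: its barrier at M06-2X/def2-TZVP plus the class's median, give or take 1.1 kcal/mol, is what to expect at ωB97M-V/def2-TZVP: it held in eight of ten or more of these steps. This step's own sum, 57.5 kcal/mol, misses its barrier at ωB97M-V/def2-TZVP by 0.1 kcal/mol: within the allowance; without the median added the miss is 1.6 kcal/mol; this step is one of the 41 steps counted.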